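In `C[C:2](=O)[N:1](C)/[CH:6]=[N:7]/C(F)F` the acetyl carbon C2 sits on N1, which also bears a methyl group, and N1 is joined through C6 to N7, which bears a difluoromethyl group. The whole step is `C[C:2](=O)[N:1](C)/[CH:6]=[N:7]/C(F)F>>C[C:2](=O)[N:7](C(F)F)/[CH:6]=[N:1]/C`. C6 carries one hydrogen and stands between the two nitrogens on both sides of the reaction. In the product, `C/[N:1]=[CH:6]/[N:7]([C:2](C)=O)C(F)F`, C2 sits on N7 next to the difluoromethyl group, while N1 is left with its methyl group and C6. Two bonds change at the acetyl carbon: C2-N7 forms and C2-N1 breaks. Within the amidine unit, N1-C6 rises to a double bond and C6-N7 drops to a single bond. As drawn, from left to right, this step is a 1,3-shift of an acyl group between the two nitrogens of an amidine.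

From these structures the forecaster pictured C2 bridging both nitrogens at the saddle point, with a carbonyl carbon close to tetrahedral. It reasoned that such an arrangement would be costly to reach. The forecaster thought that attack by the lone pair of N7 on C2 would help considerably. The forecaster judged that the shift would be concerted. For the balance of the step, the forecaster reasoned that the groups would decide. It expected the difluoromethyl group to pull electron density from N7 and to weaken the donation of that nitrogen into the acetyl carbonyl. A methyl group on the imine nitrogen N1 should help that end of the product, but that gain should be the weaker effect. Two electron-demanding groups on one nitrogen should add a further electronic mismatch. The forecaster concluded that the product would lie above the reactant.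

For the energies, what follows is electronic energy at ωB97M-V/def2-TZVP on geometries from B3LYP-D3(BJ)/def2-SVP in the gas phase wherever nothing else is named, with each barrier counted from the reactant at its lowest located minimum. For this step the calculation finds a barrier in electronic energy above the reactant at its lowest located minimum at ωB97M-V/def2-TZVP//B3LYP-D3(BJ)/def2-SVP in the gas phase that comes to 42.9 kcal/mol. On the height of the climb, the blind forecast of 28.0 kcal/mol for the barrier in electronic energy above the reactant at its lowest located minimum at ωB97M-V/def2-TZVP//B3LYP-D3(BJ)/def2-SVP in the gas phase was 14.9 kcal/mol too low. Another starting point is the minimum at the reactant end of the path, and from it the count gives a barrier in electronic energy above the minimum at the reactant end of the path at ωB97M-V/def2-TZVP//B3LYP-D3(BJ)/def2-SVP in the gas phase that comes to 39.7 kcal/mol.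

The same saddle point can also be taken through other levels. The barrier in electronic energy above the reactant at its lowest located minimum in the gas phase, always with the saddle point and the minima on both sides as optimised at B3LYP-D3(BJ)/def2-SVP, comes to 41.3 kcal/mol at B3LYP-D3(BJ)/def2-SVP, 41.3 kcal/mol at PBE0-D3(BJ)/def2-TZVP, 42.6 kcal/mol at ωB97X-D/6-311+G(d,p) and 42.9 kcal/mol at ωB97M-V/def2-TZVP. Two of these can be set beside the level of the geometries. In electronic energy in the gas phase, the change from B3LYP-D3(BJ)/def2-SVP to PBE0-D3(BJ)/def2-TZVP//B3LYP-D3(BJ)/def2-SVP moves the barrier, counted from the reactant at its lowest located minimum, by 0.0 kcal/mol, which counts as about the same. Next, in electronic energy in the gas phase, the change from B3LYP-D3(BJ)/def2-SVP to ωB97X-D/6-311+G(d,p)//B3LYP-D3(BJ)/def2-SVP raises the barrier, counted from the reactant at its lowest located minimum, by 1.3 kcal/mol. Continuum solvent models come last. Going from the gas phase to a conductor-like polarizable continuum model of acetonitrile at B3LYP-D3(BJ)/def2-SVP, in electronic energy, moves the barrier, counted from the reactant at its lowest located minimum, by 0.1 kcal/mol, which counts as about the same, and going from the gas phase to the SMD (solvation model based on density) continuum model of acetonitrile at B3LYP-D3(BJ)/def2-SVP, in electronic energy, moves the barrier, counted from the reactant at its lowest located minimum, by 0.2 kcal/mol, which counts as about the same. Then, going from the gas phase to a conductor-like polarizable continuum model of toluene at B3LYP-D3(BJ)/def2-SVP, in electronic energy, moves the barrier, counted from the reactant at its lowest located minimum, by 0.1 kcal/mol, which counts as about the same, and going from the gas phase to the SMD (solvation model based on density) continuum model of toluene at B3LYP-D3(BJ)/def2-SVP, in electronic energy, moves the barrier, counted from the reactant at its lowest located minimum, by 0.7 kcal/mol, which counts as about the same.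

The step closes on a reaction energy of 3.5 kcal/mol in electronic energy between the minima at the two ends of the path at B3LYP-D3(BJ)/def2-SVP in the gas phase. It also carries a reaction energy of 3.9 kcal/mol in electronic energy between the minima at the two ends of the path at ωB97M-V/def2-TZVP//B3LYP-D3(BJ)/def2-SVP in the gas phase. The calculation adds a reaction energy of 7.1 kcal/mol in electronic energy between the separate, relaxed molecules of the two sides at ωB97M-V/def2-TZVP//B3LYP-D3(BJ)/def2-SVP in the gas phase. The blind forecast of 4.0 kcal/mol for the reaction energy in electronic energy between the separate, relaxed molecules of the two sides at ωB97M-V/def2-TZVP//B3LYP-D3(BJ)/def2-SVP in the gas phase was 3.1 kcal/mol too low.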